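The forecaster could see two structures, the bonds that change, the level and the medium, but it could see no number from the calculation. We put the step on the board: `Br[C:2](=[CH2:8])[CH:9]=[O:1].C[C:7](c1ccc(F)cc1)=[CH2:3]>>C[C@:7]1(c2ccc(F)cc2)[O:1][CH:9]=[C:2](Br)[CH2:8][CH2:3]1`.

The step drawn here, read from left to right, is a hetero-Diels-Alder reaction of a heterodiene with an alkene.

Partner A is `[CH2:8]=[C:2](Br)[CH:9]=[O:1]`, which bears O1, C2, C8 and C9, and partner B is `[CH2:3]=[C:7](C)c1ccc(F)cc1`, which bears C3 and C7.

We read the drawing from left to right. Partner A carries bromine on C2, and C2 also holds the methylene end C8 by a double bond and the aldehyde carbon C9 by a single bond, while C9 bears the oxygen O1. Partner B has a methylene end C3, doubly bonded to C7, and C7 carries a methyl group and a para-fluorophenyl ring. Two new bonds are drawn. C8-C3 forms at the carbon end and O1-C7 forms at the oxygen end, so a six-membered ring closes, with O1, C9, C2, C8, C3 and C7 as its members. In the product C2-C9 gains double-bond character, while C8-C2, C9-O1 and C3-C7 each drop to a single bond. Bromine stays on C2, and C7 now bears the ring oxygen, the methyl group and the aryl ring.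

From these drawings the forecaster reasoned that the bromine on C2 and the carbonyl would leave partner A poor in electrons. The methyl and aryl groups on C7 should make partner B rich in electrons, and they should place its highest occupied orbital mostly on C3. The forecaster concluded that C3 should pair with C8, and that C8-C3 should be well advanced at the transition state. O1-C7 was expected to trail far behind. The forecaster guessed one length for each of these two bonds, short for C8-C3 and long for O1-C7. For the height of the pass the forecaster reasoned that a matched pair should face a moderate electronic barrier, and that a free-energy penalty from entropy should come on top. The forecaster judged that one bond well along and the other hardly begun should mean an early transition state.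

Now we open the calculation and go to the saddle point, starting with the two new bonds. The optimised structure has C8-C3 at 1.92 Å at the transition state. The forecast of 2.10 Å for C8-C3 is 0.18 Å longer than the calculated value. On the oxygen side the computed structure has O1-C7 at 2.76 Å. The forecast of 2.70 Å for O1-C7 is 0.06 Å shorter than the calculated value and counts as a hit. For scale, we write beside these C8-C3 at 1.53 Å at the product end of the path and O1-C7 at 1.44 Å.

How far have the bonds come at the saddle point? By bond order is meant the Wiberg bond order in the IAO basis, by charge the IAO charge, at B3LYP-D3(BJ)/def2-SVP. The two new bonds carry a bond order of 0.54 for C8-C3 at the transition state and a bond order of 0.09 for O1-C7. Along the backbone of partner A we find a bond order of 1.22 for C2-C9, a bond order of 1.37 for C8-C2 and a bond order of 1.66 for C9-O1. In partner B the link between the two reacting carbons has a bond order of 1.39 for C3-C7. C8-C3 has made 54% of its change in bond order, and O1-C7 has made 10% of its change in bond order. On average the two forming bonds stand at 32% of their change in bond order. The same structure has a synchronicity of 0.31 at the transition state. The blind forecast that the transition state would be early holds: this is an early transition state. Along the path C8-C3 changes before O1-C7, and the path has a single stage.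

Which atoms change their charge as the partners meet? We set each atom beside itself at the two places on the path. For the oxygen we write -0.38 e on O1 at the reactant end of the path and -0.46 e on O1 at the transition state. For the carbon it meets we write 0.03 e on C7 at the reactant end of the path and 0.10 e on C7 at the transition state.

We have the geometry on the board, and now we want the energy of the pass, so we fix our terms. The level is ωB97M-V/def2-TZVP//B3LYP-D3(BJ)/def2-SVP in the gas phase, the energies are given in free energy (harmonic, 1 M) and a barrier is counted from the separated molecules, unless something else is named.

Which pair of frontier orbitals lies closer? Here we list the HOMO of partner A at -7.5 eV at B3LYP-D3(BJ)/def2-SVP and the LUMO of partner A at -2.4 eV at B3LYP-D3(BJ)/def2-SVP. Beside them go the HOMO of partner B at -6.2 eV at B3LYP-D3(BJ)/def2-SVP and the LUMO of partner B at -1.0 eV at B3LYP-D3(BJ)/def2-SVP. The gap from the HOMO of partner A to the LUMO of partner B at B3LYP-D3(BJ)/def2-SVP, 6.5 eV, is larger than the gap from the HOMO of partner B to the LUMO of partner A at B3LYP-D3(BJ)/def2-SVP, 3.8 eV.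

What does it cost to bring each partner into shape? The electronic distortion energy of partner A at B3LYP-D3(BJ)/def2-SVP in the gas phase, 14.0 kcal/mol, is larger than that of partner B, 9.5 kcal/mol. Against that cost we write an electronic interaction energy of -17.5 kcal/mol between the two distorted partners at the transition state at B3LYP-D3(BJ)/def2-SVP in the gas phase.

Over the whole step the calculation has a -16.7 kcal/mol reaction energy between the separate, relaxed molecules of the two sides, in free energy (harmonic, 1 M) at ωB97M-V/def2-TZVP//B3LYP-D3(BJ)/def2-SVP in the gas phase. We begin the climb with a 5.9 kcal/mol barrier above the separated molecules, in electronic energy at B3LYP-D3(BJ)/def2-SVP in the gas phase. And the pass itself, in free energy? Level after level on the same structures (the saddle point and the minima on both sides, from B3LYP-D3(BJ)/def2-SVP), the barrier in free energy (harmonic, 1 M) above the separated molecules in the gas phase reads 19.0 kcal/mol at B3LYP-D3(BJ)/def2-SVP, 29.8 kcal/mol at B3LYP/6-31G(d), 21.3 kcal/mol at PBE0-D3(BJ)/def2-TZVP, 28.0 kcal/mol at ωB97X-D/def2-TZVP and 28.6 kcal/mol at ωB97M-V/def2-TZVP. The blind forecast of 26.5 kcal/mol for the barrier in free energy (harmonic, 1 M) above the separated molecules at ωB97M-V/def2-TZVP//B3LYP-D3(BJ)/def2-SVP in the gas phase lies 2.1 kcal/mol under the calculated value.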